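`N#Cc1cccc([C:6](/[CH:1]=[CH:4]\[CH:2]=[CH2:5])=[CH2:9])c1>>N#Cc1cccc([C:6]2=[CH:1][CH:4]=[CH:2][CH2:5][CH2:9]2)c1`

`c1ccc(O[C:6](/[CH:1]=[CH:4]\[CH:2]=[CH2:5])=[CH2:9])cc1>>c1ccc(O[C:6]2=[CH:1][CH:4]=[CH:2][CH2:5][CH2:9]2)cc1`

Each of the two reactions drawn here, read from left to right, is a 6 pi electrocyclic ring closure.

The reacting skeleton is the same in both: the 3-cyanophenyl member and the phenoxy member are each an open-chain conjugated triene of six carbons, running C9, C6, C1, C4, C2, C5, with double bonds drawn at C6-C9, C4-C1 and C5-C2, and with the chain drawn cis about C4-C1. The two chain ends, the methylene carbons C5 and C9, are joined in both reactions, and C5-C9 forms. This is the one new sigma bond, and no sigma bond breaks in the drawing. C6-C9, C4-C1 and C5-C2 each drop to a single bond; C1-C6 and C2-C4 each rise to a double bond.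

The one group that is changed sits on C6: a 3-cyanophenyl group attached through a ring carbon in the one member, a phenoxy group attached through its oxygen in the other. C6 is no end of the new bond; it stands next to C9, which is. Each product is a cyclohexadiene, a six-membered carbon ring with two conjugated double bonds, and it carries its member's group on a carbon of one of those double bonds.

No structure is optimised anew for either level: the geometries are those of B3LYP-D3(BJ)/def2-SVP; both members' barriers are counted from the reactant at its lowest located minimum; a gap is called only where it is larger than 1.0 kcal/mol; electronic energy and the gas phase hold for every barrier here.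

The barriers at M06-2X/def2-TZVP are 26.5 kcal/mol for the 3-cyanophenyl member and 29.5 kcal/mol for the phenoxy member; the gap is 3.0 kcal/mol, and the lower barrier is the 3-cyanophenyl member's.

At ωB97M-V/def2-TZVP one finds a barrier of 26.8 kcal/mol for the 3-cyanophenyl member and of 29.3 kcal/mol for the phenoxy member, a gap of 2.5 kcal/mol with the 3-cyanophenyl member as the lower.

The change from M06-2X/def2-TZVP to ωB97M-V/def2-TZVP moves the 3-cyanophenyl member's barrier by +0.3 kcal/mol and the phenoxy member's by -0.2 kcal/mol; the gap, the phenoxy member's barrier less the 3-cyanophenyl member's, goes from +3.0 kcal/mol to +2.5 kcal/mol: a move of 0.5 kcal/mol.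

Taking the counted pairs of the class together, 108 pairs of 88 reactions, the same change of level moves a barrier by 0.2 kcal/mol in the median and a pair's gap by 0.3 kcal/mol, sizes without sign; eight of ten gaps move by 0.4 kcal/mol or less; 64 of the pairs have a gap that is called at M06-2X/def2-TZVP: at ωB97M-V/def2-TZVP the order is kept in 50 of these, turned round in none and too close to call in 14; this pair is among those counted.

As for a further pair of this class, the estimate of the gap at ωB97M-V/def2-TZVP is the gap at M06-2X/def2-TZVP, to within 0.4 kcal/mol in eight cases of ten; the barriers themselves move no further in this class: 0.2 kcal/mol in the median against 0.3 kcal/mol; what is counted is how the change of level carries through a pair, not the error of either level.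

Worked on this pair: a move of 0.5 kcal/mol, beyond the 0.4 kcal/mol that eight of ten keep; the 3-cyanophenyl member has the lower barrier at M06-2X/def2-TZVP and at ωB97M-V/def2-TZVP alike: the order holds.

How often such an estimate holds was counted on some computed cases of the class; for further cases it may hold less often.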